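Start with what is drawn. The alkene `[CH2:7]=[C:1](C)F` carries a fluorine and a methyl group on C1 and only hydrogens on C7; the alkene `[CH2:7]=[C:1](C)C` carries two methyl groups on C1 and again only hydrogens on C7. Both meet `C[C:5](=[O:2])[O:4][OH:9]`, whose O9 is the outer oxygen of the peroxide unit and still holds H9. Written out with labels, the fluoro member runs `C[C:1](F)=[CH2:7].C[C:5](=[O:2])[O:4][OH:9]>>C[C@@:1]1(F)[CH2:7][O:9]1.C[C:5]([OH:2])=[O:4]`. The one change is fluorine for methyl, and it sits directly on C1, a carbon that gains a bond. C7-O9 and C1-O9 form, H9-O2 forms, and O9-H9 and O9-O4 break. C7-C1 and C5-O2 drop to single bonds, and C5-O4 rises to a double bond. The drawn product `C[C@@]1(F)CO1` has a ring of three atoms.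

What should a group on C1 do to the barrier? The forecaster reasoned that the peroxide oxygen would act as an electrophile. It argued that the barrier would depend on how rich in electrons the double bond was and on how well C1 could carry positive charge. A methyl group should give electrons to the double bond and should help C1 carry that charge. Fluorine was expected to draw electrons away and to help C1 less. The forecaster concluded that the methyl member would have the clearly lower barrier, and it guessed a figure for the gap.

What follows is electronic energy at ωB97M-V/def2-TZVP on geometries from B3LYP-D3(BJ)/def2-SVP in the gas phase wherever nothing else is named, with each barrier counted from the separated molecules. The blind forecast that the methyl member would have the lower barrier holds: the barrier in electronic energy above the separated molecules at ωB97M-V/def2-TZVP//B3LYP-D3(BJ)/def2-SVP in the gas phase for the fluoro member, 24.6 kcal/mol, is higher than that for the methyl member, 21.7 kcal/mol. As for the size of the gap, the barrier in electronic energy above the separated molecules at ωB97M-V/def2-TZVP//B3LYP-D3(BJ)/def2-SVP in the gas phase of the fluoro member lies 2.9 kcal/mol above that of the methyl member. The blind forecast of 4.0 kcal/mol for the gap by which the methyl member would lie below the other, both barriers taken in electronic energy above the separated molecules at ωB97M-V/def2-TZVP//B3LYP-D3(BJ)/def2-SVP in the gas phase, came out 1.1 kcal/mol too large, which counts as a hit.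

Now the transition states themselves. The charges are IAO charges and the bond orders are of Wiberg's kind, in the IAO basis, at B3LYP-D3(BJ)/def2-SVP. Where on the path do they stand? The transition state is early in both members. And how far has each bond come in the two members? The two members are about the same in the share of its change in bond order that C7-O9 has made, the share of its change in bond order that C1-O9 has made, the share of its change in bond order that H9-O2 has made, the share of its change in bond order that O9-H9 has made, the share of its change in bond order that O9-O4 has made, the charge on O9, the charge on H9, the charge on O4 and the charge on O2, all at the transition state.

That leaves the order of the bonds inside each member. The changed group stands on C1. The next bond to ask about is C1-O9. C1-O9 is further along than O9-H9 at the transition state of the methyl member, and at the transition state of the fluoro member, C1-O9 is less advanced than O9-O4. What of C7-O9, on the carbon with only hydrogens? At the transition state of the methyl member, O9-H9 is less advanced than C7-O9, and at the transition state of the fluoro member, O9-H9 is less advanced than C7-O9. How does it stand against the new bond to H9? At the transition state of the methyl member, C7-O9 is further along than H9-O2, and at the transition state of the fluoro member, H9-O2 is less advanced than C7-O9. And how far has O9-O4 come against O9-H9? O9-O4 is further along than O9-H9 at the transition state of the methyl member, and at the transition state of the fluoro member, O9-H9 is less advanced than O9-O4.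

Where does the step end? The reaction energy in electronic energy between the separate, relaxed molecules of the two sides at ωB97M-V/def2-TZVP//B3LYP-D3(BJ)/def2-SVP in the gas phase for the methyl member, -51.0 kcal/mol, is higher than that for the fluoro member, -53.1 kcal/mol.

What of the charges on the two carbons at the transition state? The charge on C1 at the transition state of the fluoro member, 0.41 e, is more positive than that at the transition state of the methyl member, 0.15 e. The charge on C7 at the transition state of the fluoro member, -0.25 e, is more negative than that at the transition state of the methyl member, -0.21 e.

How does the charge on C7 stand beside the barrier in this pair?

In this pair the lower barrier in electronic energy above the separated molecules at ωB97M-V/def2-TZVP//B3LYP-D3(BJ)/def2-SVP in the gas phase goes with the less negative charge on C7 at the transition state.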